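`C[CH2:4][CH:7]=O`

A methyl group sits on C4 and a carbonyl oxygen sits on C7, the two reacting carbons of this aldehyde, in the step `C[CH2:4][CH:7]=O>>C[CH:4]=[C:7]=O.[H][H]`. What is called its class here: steps of two public data sets, computed anew, whose bonds form, break and change in order between the same elements and in the same pattern as this one's. The starting molecule is propanal, a three-carbon aldehyde: the methyl carbon, then the methylene carbon C4, then the aldehyde carbon C7. C4 carries the methyl group, two hydrogens, one of them named H4, and the single bond to C7. C7 carries the carbonyl oxygen, the aldehyde hydrogen H7 and that same single bond to C4. The two hydrogens that react therefore sit on neighbouring carbons, one on each. The other hydrogen on C4 stays where it is, and so do the methyl group and the carbonyl oxygen. Nothing else is drawn on either side: no reagent and no catalyst, one molecule on the left and two on the right. Those two products are methylketene and molecular hydrogen. The C4-H4 bond breaks. The C7-H7 bond breaks in the same step. H4-H7 forms, and the two hydrogens leave the carbon skeleton as a molecule of their own. C4-C7 rises to a double bond. The new carbon-carbon double bond stands next to the carbon-oxygen double bond that was already there: C7 now bears just those two double bonds, and C4 bears the methyl group, one hydrogen and the new double bond. At the saddle point, the reacting atoms form a ring of four atoms: C4, C7, H7 and H4. The geometries come from B3LYP-D3(BJ)/def2-SVP; the barriers, electronic energies in the gas phase, count from the minimum at the reactant end of the path. The barrier of this step: 82.3 kcal/mol at M06-2X/def2-TZVP; 81.6 kcal/mol at ωB97M-V/def2-TZVP; the move, -0.7 kcal/mol. In its class, 89 steps computed alike, the same change comes to -0.5 kcal/mol in the median and to between -2.1 kcal/mol and +0.2 kcal/mol in eight of ten: this step lies inside that span. A small median move, -0.5 kcal/mol: what counts on a next step of this class computed alike is the allowance, 1.6 kcal/mol around the barrier at M06-2X/def2-TZVP with the median added: it held in eight of ten or more of these steps. This step's own sum, 81.8 kcal/mol, misses its barrier at ωB97M-V/def2-TZVP by 0.2 kcal/mol: within the allowance; taken as it is, the barrier at M06-2X/def2-TZVP misses that at ωB97M-V/def2-TZVP by 0.7 kcal/mol; this step is itself among the 89 steps counted.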